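`Cl[C:5]1=[CH:3][CH:2]=[CH:7]CC1.N#C[C:8]#[C:1]C#N>>N#C[C:8]1=[C:1](C#N)[C@@H:7]2CC[C@@:5]1(Cl)[CH:3]=[CH:2]2`

`N#C[C:5]1=[CH:3][CH:2]=[CH:7]CC1.N#C[C:8]#[C:1]C#N>>N#C[C@@:5]12CC[C@@H:7]([CH:2]=[CH:3]1)[C:1](C#N)=[C:8]2C#N`

As drawn, from left to right, either reaction is a Diels-Alder reaction with an alkyne as the dienophile.

The chloro member and the cyano member share one dienophile, dicyanoacetylene, whose alkyne carbons C8 and C1 each carry a cyano group. They also share one diene skeleton: a six-membered carbon ring with the double bonds C5-C3 and C2-C7, joined through C3-C2, and with two methylene groups linking C7 back to C5. The ends of the diene are C5 and C7. In both reactions two new bonds form, C5-C8 and C7-C1, and no bond breaks. C5-C3 drops to a single bond, C2-C7 drops to a single bond, and C3-C2 rises to a double bond. C8-C1, triple in the alkyne, is double in the product. The one group that differs stands on C5: a chlorine atom in the chloro member, a cyano group in the cyano member. C5 is itself a reacting atom, the diene end that gains the bond to C8, and the varied group is attached directly to it. Each product is a bicyclic diene with C5 and C7 as its bridgeheads, linked by three two-carbon bridges: C3-C2, C8-C1 and the two methylene groups. C8 and C1 keep their cyano groups, and C7 keeps its hydrogen.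

Every barrier below is an electronic energy in the gas phase; each structure is the one optimised at B3LYP-D3(BJ)/def2-SVP, whatever the level of its energy; either member's barrier starts from the separated molecules; no lower barrier is named where the two lie within 1.0 kcal/mol. The chloro member comes to a barrier of 9.7 kcal/mol at B3LYP-D3(BJ)/def2-SVP, the cyano member to one of 14.3 kcal/mol: the two lie 4.6 kcal/mol apart, and the chloro member has the lower barrier. The barriers at B3LYP-D3(BJ)/def2-TZVP are 12.2 kcal/mol for the chloro member and 16.6 kcal/mol for the cyano member; the chloro member's is the lower by 4.4 kcal/mol. From B3LYP-D3(BJ)/def2-SVP to B3LYP-D3(BJ)/def2-TZVP the chloro member's barrier moves by +2.5 kcal/mol and the cyano member's by +2.3 kcal/mol; the cyano member's barrier less the chloro member's makes a gap of +4.6 kcal/mol before the change and of +4.4 kcal/mol after, a move of 0.2 kcal/mol. For the 97 pairs counted in this class, which 133 reactions make up, barriers move by 2.6 kcal/mol in the median, gaps by 0.2 kcal/mol, each taken without its sign; in eight of ten pairs the gap moves by 0.5 kcal/mol at most; among the 62 pairs with a called gap at B3LYP-D3(BJ)/def2-SVP the order is the same at B3LYP-D3(BJ)/def2-TZVP for 56, the other way round for none and too close to call for 6; this pair is one of those counted. For a further pair of this class, take the gap at B3LYP-D3(BJ)/def2-SVP as the estimate of the gap at B3LYP-D3(BJ)/def2-TZVP, usually to within 0.5 kcal/mol; a single barrier is another matter: its median move, 2.6 kcal/mol, is at least twice the gap's, 0.2 kcal/mol; how true either level is lies outside these numbers. For this pair the gap's move is 0.2 kcal/mol: within the 0.5 kcal/mol that covers eight cases of ten; the order of the two holds, with the chloro member the lower at B3LYP-D3(BJ)/def2-SVP as at B3LYP-D3(BJ)/def2-TZVP.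

How often such an estimate holds was counted on some computed cases of the class; for further cases it may hold less often.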